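How high is the barrier of the step `CN[C:5](C)([N:2]=[CH2:7])[CH:3]=O>>CN/[C:5](C)=[N:2]/[CH2:7][CH:3]=O` in two kinds of calculation, where does it stand among its like, and what do I allow for on a next step of its class?

The bond to be made is C7-C3, and the bond to be broken is C5-C3.

By its class are meant the steps of two public data sets, computed anew, that share its pattern of bonds formed, broken and changed in order between the same elements.

Let us take the reactant atom by atom. C5 is a saturated carbon with four neighbours: a methyl group, a methylamino group, the nitrogen N2 and the carbon C3. N2 carries no hydrogen. It is joined to C5 by a single bond and to C7 by a double bond, so the reactant holds an imine. C7 is a methylene end, bearing two hydrogens beside its bond to N2. C3 is the carbon of an aldehyde group: it bears one hydrogen, a double bond to oxygen and its single bond to C5. The molecule is neutral, has no formal charges and contains no ring as drawn.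

The chain C5, N2, C7 carries C3 at the C5 end, and the step hands C3 over to the C7 end. The hydrogen and the oxygen on C3 stay in place, and the methyl and methylamino groups stay on C5. At the saddle point the reacting atoms C3, C5, N2 and C7 form a ring of four atoms. In the same step, C5-N2 rises to a double bond and C7-N2 drops to a single bond.

The product is an amidine: C5 now bears a double bond to N2 beside its methyl and methylamino groups, and C7 is a methylene carbon between N2 and the aldehyde carbon C3.

The geometries come from B3LYP-D3(BJ)/def2-SVP; the barriers, electronic energies in the gas phase, count from the minimum at the reactant end of the path.

59.8 kcal/mol at B3LYP/def2-SVP, 60.0 kcal/mol at B3LYP-D3(BJ)/def2-SVP: this step's barrier moves by +0.2 kcal/mol between the two.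

The class's own record, 135 steps computed alike: a median move of -0.6 kcal/mol, eight of ten from -1.4 kcal/mol to +0.3 kcal/mol: this step lies inside that span.

For a next step of this class computed alike: add the class's median to the barrier at B3LYP/def2-SVP and allow for 0.9 kcal/mol: in eight of ten or more of these steps the sum lay that near the barrier at B3LYP-D3(BJ)/def2-SVP.

For this step the sum is 59.2 kcal/mol and the barrier at B3LYP-D3(BJ)/def2-SVP 60.0 kcal/mol: 0.8 kcal/mol apart, within the allowance; without the median added the miss is 0.2 kcal/mol; this step is itself among the 135 steps counted.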